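`C/[N+:3]([CH2-:7])=[CH:1]/C.C[C:6]#[C:9]c1ccco1`

The ring in which the bonds change holds five atoms, C1, N3, C7, C6 and C9, and the reaction as drawn is `C/[N+:3]([CH2-:7])=[CH:1]/C.C[C:6]#[C:9]c1ccco1>>C[N:3]1[CH2:7][C:6](C)=[C:9](c2ccco2)[C@H:1]1C`. As drawn, from left to right, this step is a 1,3-dipolar cycloaddition of an azomethine ylide to an alkyne.

The ylide is `C/[N+:3]([CH2-:7])=[CH:1]/C`. Its N3 bears a methyl group and the formal positive charge. C1 is doubly bonded to N3 and carries a hydrogen and a methyl group of its own, and C7 is a methylene end with the formal negative charge. The alkyne is `C[C:6]#[C:9]c1ccco1`: C6 bears a methyl group, C9 bears the furan ring, and a triple bond joins the two carbons.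

Reading across to the product, `C[N:3]1[CH2:7][C:6](C)=[C:9](c2ccco2)[C@H:1]1C`, two bonds form, C1-C9 and C7-C6. Each joins one end of the three-atom chain C1, N3, C7 to one alkyne carbon, so a ring closes. C1-N3 drops to a single bond. C9-C6 is drawn triple on the left and double on the right, where it is the double bond of the new ring, with the furan ring still on C9 and the methyl group still on C6. In the product N3 has three single bonds, to C1, to C7 and to its methyl group, and it carries no formal charge. C1 is drawn there with a defined configuration.

The structures leave open where the transition state stands and how high it lies. Unless the sentence names something else, read every energy as electronic energy at B3LYP-D3(BJ)/def2-SVP in the gas phase and every barrier as measured from the complex of the two partners. The charges are IAO charges and the bond orders are of Wiberg's kind, in the IAO basis.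

Where on the path does the transition state lie? The transition state is reached at 28% of the stretch of the path in which the bonds change. The atoms to look at there are C1 and C9 on one side of the ring, C7 and C6 on the other. 28% of the way along the stretch of the path in which the bonds change, the electronic energy at B3LYP-D3(BJ)/def2-SVP in the gas phase lies 6.4 kcal/mol above the complex of the two partners; C1-C9 measures 2.58 Å (bond order 0.17), C7-C6 measures 2.39 Å (0.25).

How high is the barrier? The calculation gives a barrier of 6.4 kcal/mol above the complex of the two partners, in electronic energy at B3LYP-D3(BJ)/def2-SVP in the gas phase. Beside it stands a barrier of 7.6 kcal/mol above the complex of the two partners, in electronic energy at ωB97M-V/def2-TZVP//B3LYP-D3(BJ)/def2-SVP in the gas phase.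

How far along in bond order is the transition state? At the transition state the two forming bonds stand, on average, at 20% of their change in bond order; under 40% counts as early and over 60% as late, so it is early; the per cent of the stretch measures something else, the place on the way. Along the path the bonds change in one stage.

What do C1-C9 and C7-C6 look like toward the close of the stretch in which the bonds change? 97% of the way along the stretch of the path in which the bonds change, the electronic energy at B3LYP-D3(BJ)/def2-SVP in the gas phase lies 52.4 kcal/mol below the complex of the two partners; C1-C9 measures 1.62 Å (bond order 0.92), C7-C6 measures 1.55 Å (0.97).

From the point at 97% of that stretch the energy has 22.6 kcal/mol yet to fall to the minimum at the product end of the path. The step has a reaction energy that comes to -75.0 kcal/mol between the minima at the two ends of the path, in electronic energy at B3LYP-D3(BJ)/def2-SVP in the gas phase.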